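How high is the barrier of this step, and what value does each kind of energy give for it? The step as drawn is `C[N:8]=[C:10]=[N:9]c1ccc([N+](=O)[O-])cc1.[O:1]=[CH:6][OH:3]>>C/[N:8]=[C:10](/[NH:9]c1ccc([N+](=O)[O-])cc1)[O:1][CH:6]=[O:3]`. C10 is the central carbon of the carbodiimide and is double-bonded to two nitrogens. N8 carries a methyl group, and N9 carries a phenyl ring with a nitro group para to it. In the acid, C6 carries one hydrogen, the doubly bonded O1 and the hydroxyl oxygen O3, which holds H3. Two bonds form, N9-H3 and C10-O1, and O3-H3 breaks. N9-C10 drops to a single bond, O1-C6 drops to a single bond, and C6-O3 rises to a double bond. As drawn, from left to right, this step is an addition of a carboxylic acid to a carbodiimide over a ring of six, giving the O-acylisourea.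

How high does the saddle point stand above the separated molecules? Which way does the number move as each further term of the energy comes in, and what does the standard state do to it? Unless something else is named, an energy here is an electronic energy at ωB97M-V/def2-TZVP on geometries from B3LYP-D3(BJ)/def2-SVP in the gas phase and a barrier is counted from the separated molecules. The step has a barrier that comes to 7.1 kcal/mol above the separated molecules, in electronic energy at ωB97M-V/def2-TZVP//B3LYP-D3(BJ)/def2-SVP in the gas phase.

Zero-point energy is the first term to come in. With it, the step shows a barrier that comes to 5.9 kcal/mol above the separated molecules, in electronic energy with zero-point energy at ωB97M-V/def2-TZVP//B3LYP-D3(BJ)/def2-SVP in the gas phase. The barrier, counted from the separated molecules, falls by 1.2 kcal/mol when electronic energy with zero-point energy takes the place of electronic energy at B3LYP-D3(BJ)/def2-SVP in the gas phase. Enthalpy is the next kind of energy, and the calculation places the step at a barrier that comes to 5.4 kcal/mol above the separated molecules, in enthalpy at ωB97M-V/def2-TZVP//B3LYP-D3(BJ)/def2-SVP in the gas phase. Free energy is the next kind, and for it the step has a barrier that comes to 18.3 kcal/mol above the separated molecules, in free energy (harmonic, 1 atm) at ωB97M-V/def2-TZVP//B3LYP-D3(BJ)/def2-SVP in the gas phase. The barrier, counted from the separated molecules, rises by 11.2 kcal/mol when free energy (harmonic, 1 atm) takes the place of electronic energy at B3LYP-D3(BJ)/def2-SVP in the gas phase. The treatment of the low modes is the next choice within free energy, and this treatment yields a barrier that comes to 18.6 kcal/mol above the separated molecules, in free energy (low modes after Grimme, 1 atm) at ωB97M-V/def2-TZVP//B3LYP-D3(BJ)/def2-SVP in the gas phase.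

A standard state fixes the concentration or pressure of each species at which a free energy is quoted, and for dissolved molecules this is a fixed molar concentration rather than a fixed gas pressure. On that molar basis the harmonic treatment yields a barrier that comes to 16.4 kcal/mol above the separated molecules, in free energy (harmonic, 1 M) at ωB97M-V/def2-TZVP//B3LYP-D3(BJ)/def2-SVP in the gas phase. The low-mode treatment on the same basis gives a barrier that comes to 16.7 kcal/mol above the separated molecules, in free energy (low modes after Grimme, 1 M) at ωB97M-V/def2-TZVP//B3LYP-D3(BJ)/def2-SVP in the gas phase.

Where does the step lead? The step closes with a reaction energy that comes to -6.1 kcal/mol between the minima at the two ends of the path, in electronic energy at ωB97M-V/def2-TZVP//B3LYP-D3(BJ)/def2-SVP in the gas phase. The calculation also reports a reaction energy that comes to -5.6 kcal/mol between the minima at the two ends of the path, in electronic energy at B3LYP-D3(BJ)/def2-SVP in the gas phase.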